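`C#[C:7][C:5](N)=O.N[CH:8]=[O:9]`

How do these two small amides react with each other in this step, and what does the path look like?

Let's go slowly and begin with the drawing, since a good deal can be read from it. In one molecule, C5 carries an amino group and a carbonyl oxygen. Its third neighbour is C7, which is the inner carbon of a carbon-carbon triple bond. In the other molecule, C8 carries an amino group, a hydrogen and the double-bonded O9. So both reacting carbons have an amino group on them, and C7 brings the triple bond along.

Here is the reaction as drawn: `C#[C:7][C:5](N)=O.N[CH:8]=[O:9]>>C#[C:7][CH:8](N)[O:9][C:5](N)=O`.

Now compare the two sides atom by atom. Two bonds form, C7-C8 and C5-O9. One bond breaks, C5-C7. And C8-O9 drops to a single bond. The triple bond and both amino groups appear unchanged on the right, and every atom of both partners ends up in one molecule. At the transition state the reacting atoms C5, C7, C8 and O9 form a ring of four atoms.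

Here is what the forecaster reasoned from the drawings alone. It judged the bonds traded to be roughly even in energy. It reasoned that the height should come mostly from the awkward four-centre geometry. It expected no help from a metal or a charge.

For the sequence, the forecaster argued that O9 would reach for C5 in a nucleophilic addition. C5 should then become pyramidal. It reasoned that C5-C7 would stretch only after that, and that C7 would slide over to C8 in a shift of the alkynyl group.

The forecaster expected the transition state to come late, with that shift under way. It reasoned that addition and shift would be separable motions, so the path should run in two stages.

Now we can walk the path, and a word on the numbers comes along with it. What follows is electronic energy at B3LYP-D3(BJ)/def2-SVP in the gas phase wherever nothing else is named, with each barrier counted from the complex of the two partners. The bond orders are of Wiberg's kind, in the IAO basis.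

There are three distances to watch, those of C7-C8, C5-O9 and C5-C7. At 2% of the stretch of the path in which the bonds change the electronic energy at B3LYP-D3(BJ)/def2-SVP in the gas phase is 27.3 kcal/mol above the complex of the two partners, with C7-C8 at 2.64 Å (bond order 0.01), C5-O9 at 2.11 Å (0.10), C5-C7 at 1.55 Å (0.94).

So where along this stretch does the saddle point sit? The transition state lies at 47% of the stretch of the path in which the bonds change. On its place in the reaction, the blind forecast that the transition state would be late does not hold: judged by how far the bond changes have come, the transition state is central.

How high does that saddle point stand? The climb comes out as a 66.6 kcal/mol barrier in electronic energy above the complex of the two partners at B3LYP-D3(BJ)/def2-SVP in the gas phase. Beside it stands a 65.5 kcal/mol barrier in electronic energy above the complex of the two partners at ωB97M-V/def2-TZVP//B3LYP-D3(BJ)/def2-SVP in the gas phase. The blind forecast of 68.0 kcal/mol for the barrier in electronic energy above the complex of the two partners at B3LYP-D3(BJ)/def2-SVP in the gas phase lies 1.4 kcal/mol over the calculated value and counts as a hit.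

And do the bonds change together or one after the other? Take the new carbon-carbon bond as the yardstick. Along the path C5-O9 changes before C7-C8, and along the path C7-C8 lags behind C5-C7. Turning to the two bonds at C5: the blind forecast that C5-O9 would change before C5-C7 along the path has the bond orders just across the saddle point leaning against it: they put C5-C7 ahead there, though the lead is not wide enough on every measure for a firm call. The forecast that the path would run in two stages does not hold: the path has a single stage.

Now read the same three bonds again, just across the saddle point: at 50% of the stretch of the path in which the bonds change the electronic energy at B3LYP-D3(BJ)/def2-SVP in the gas phase is 66.4 kcal/mol above the complex of the two partners, with C7-C8 at 2.35 Å (bond order 0.20), C5-O9 at 1.58 Å (0.63), C5-C7 at 2.20 Å (0.27). At 50% of that stretch the path is not yet at its end: the energy there lies 65.0 kcal/mol above the minimum at the product end of the path. The whole step comes to a 1.4 kcal/mol reaction energy in electronic energy between the minima at the two ends of the path at B3LYP-D3(BJ)/def2-SVP in the gas phase.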